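`CS/[CH:1]=[CH:4]/[CH:7]=[CH2:3].CC(=O)OC[CH:9]=[O:5]>>CS[C@H:1]1[CH:4]=[CH:7][CH2:3][C@@H:9](COC(C)=O)[O:5]1`

`CS/[CH:1]=[CH:4]/[CH:7]=[CH2:3].C1CC([CH:9]=[O:5])C1>>CS[C@H:1]1[CH:4]=[CH:7][CH2:3][C@@H:9](C2CCC2)[O:5]1`

The two reactions shown share their class: either one, taken from left to right as drawn, is a hetero-Diels-Alder reaction of a diene with a heterodienophile.

Both reactions have the same diene on the left-hand side, `[CH2:3]=[CH:7]/[CH:4]=[CH:1]/SC`: the chain C1, C4, C7, C3 carries a methylsulfanyl group on C1 and ends in a methylene group at C3. Its partner in each case is an aldehyde, with C9 as the carbonyl carbon and O5 as the carbonyl oxygen. The acetoxymethyl member has `CC(=O)OC[CH:9]=[O:5]` as that aldehyde, the cyclobutyl member `[O:5]=[CH:9]C1CCC1`. On the right-hand side of each reaction stands one molecule, `CS[C@H:1]1[CH:4]=[CH:7][CH2:3][C@@H:9](COC(C)=O)[O:5]1` for the acetoxymethyl member and `CS[C@H:1]1[CH:4]=[CH:7][CH2:3][C@@H:9](C2CCC2)[O:5]1` for the cyclobutyl member: a six-membered ring of C1, C4, C7, C3, C9 and O5. The right-hand side has two bonds that the left-hand side has not: C3-C9 and C1-O5 form in each member. The double bonds C4-C1, C3-C7 and C9-O5 are gone; each drops to a single bond, and C7-C4 rises to a double bond. The one group that is changed is the substituent on C9: acetoxymethyl in the acetoxymethyl member, cyclobutyl in the cyclobutyl member. It stands directly on an atom whose bonds change: on the left-hand side on the aldehyde carbon, on the right-hand side on the ring carbon bonded to C3 and O5.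

Neither the kind of energy nor the medium changes: each number is an electronic reaction energy in the gas phase; one definition serves both members: right-hand side less left-hand side, taken between the separate, relaxed molecules of the two sides; lower means further towards the negative; at 1.0 kcal/mol or less apart, two reaction energies are too close to call; the same structures, those optimised at B3LYP-D3(BJ)/def2-SVP, are used at both levels.

The acetoxymethyl member's reaction energy at B3LYP/def2-SVP amounts to -18.7 kcal/mol, the cyclobutyl member's to -17.6 kcal/mol; the two differ by 1.1 kcal/mol, with the acetoxymethyl member the lower.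

The reaction energies at B3LYP-D3(BJ)/def2-SVP are -29.1 kcal/mol (the acetoxymethyl member) and -27.9 kcal/mol (the cyclobutyl member); the two differ by 1.2 kcal/mol, with the acetoxymethyl member the lower.

The cyclobutyl member's reaction energy less the acetoxymethyl member's equals the energy of an exchange on paper, in which the cyclobutyl member's reaction runs forwards and the acetoxymethyl member's backwards.

The acetoxymethyl member's reaction energy shifts by -10.4 kcal/mol between B3LYP/def2-SVP and B3LYP-D3(BJ)/def2-SVP; the cyclobutyl member's shifts by -10.3 kcal/mol; the difference between the two changes by 0.1 kcal/mol, from +1.1 kcal/mol to +1.2 kcal/mol.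

Within the class (1,499 counted pairs from 1,358 reactions), one reaction energy shifts by 6.8 kcal/mol and a pair's difference by 0.4 kcal/mol (median sizes); in eight pairs out of ten the difference changes by 1.3 kcal/mol at most; a lower member can be named at B3LYP/def2-SVP in 1,148 pairs: at B3LYP-D3(BJ)/def2-SVP the same member is lower in 1,013, the other in 6, and the call is too close in 129; this pair is one of the pairs counted for the class.

Looking ahead to the next pair of this class, the difference at B3LYP-D3(BJ)/def2-SVP can be put equal to the one at B3LYP/def2-SVP, a rule that is off by 1.3 kcal/mol or less eight times out of ten; of the 1,148 ranked pairs the ranking survives in 1,013; for a single reaction energy the median shift is 6.8 kcal/mol: at least twice a difference's 0.4 kcal/mol; the counts compare one setting with the other and give no verdict on either level.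

This pair: a change of 0.1 kcal/mol in the difference, within the 1.3 kcal/mol that covers eight pairs in ten; at B3LYP/def2-SVP as at B3LYP-D3(BJ)/def2-SVP, the lower reaction energy belongs to the acetoxymethyl member.

How often such an estimate holds was counted on some computed cases of the class; for further cases it may hold less often.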